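`[CH:7]#[N+:6][CH2-:5].C[C:9](C=O)=[CH2:3]>>C[C@:9]1(C=O)[CH2:5][N:6]=[CH:7][CH2:3]1`

`[CH:7]#[N+:6][CH2-:5].CS[C:9](C)=[CH2:3]>>CS[C@@:9]1(C)[CH2:5][N:6]=[CH:7][CH2:3]1`

The pair shown is made of two reactions of a single class: each time, from left to right as drawn, a 1,3-dipolar cycloaddition of a nitrile ylide to an alkene.

One change separates the two: the formyl member carries a formyl group on C9 where the methylthio member carries a methylthio group. Left-hand side, both members: the nitrile ylide, with C7 triple-bonded to N6, a positive charge on N6 and a negative one on C5, plus an alkene whose double bond is C3-C9. Right-hand side, both members: one uncharged molecule, a five-membered ring of C9, C5, N6, C7 and C3. It has two bonds that the left-hand side lacks: C7-C3 and C5-C9. Nothing breaks outright. C3-C9 drops to a single bond, and the triple bond at C7 appears on the right as a double bond to N6. The changed group sits directly on C9 on both sides: an alkene carbon on the left, a ring carbon bonded to C5 and C3 on the right, so it is on an atom whose bonds change.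

Two reaction energies within 1.0 kcal/mol of each other are too close to call; otherwise the more negative one is named as the lower; either member's reaction energy is a difference between the separate, relaxed molecules of the two sides: right-hand side less left-hand side; neither kind of energy has structures of its own: structures and harmonic frequencies are those of B3LYP-D3(BJ)/def2-SVP; only the kind of energy changes; level and medium stay B3LYP-D3(BJ)/def2-SVP and the gas phase; zero-point correction means adding, for each molecule, the energy that its harmonic vibrations keep at absolute zero.

The reaction energies in electronic energy are -65.7 kcal/mol (the formyl member) and -68.5 kcal/mol (the methylthio member); the difference comes to 2.8 kcal/mol, and the lower value belongs to the methylthio member.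

Taken in the zero-point-corrected energy, the reaction energy is -59.6 kcal/mol in the formyl member's case and -62.2 kcal/mol in the methylthio member's: a difference of 2.6 kcal/mol, and the methylthio member lies lower.

Subtracting the formyl member's reaction energy from the methylthio member's gives the energy of a formal exchange: the methylthio member's reaction forwards, the formyl member's backwards.

On going from electronic energy to the zero-point-corrected energy the reaction energy of the formyl member shifts by +6.1 kcal/mol, the one of the methylthio member by +6.3 kcal/mol; that takes the difference from -2.8 kcal/mol to -2.6 kcal/mol: a change of 0.2 kcal/mol.

From 315 reactions of this class 328 pairs were formed and counted: a pair's difference changes by a median of 0.2 kcal/mol, against 6.1 kcal/mol for a reaction energy alone, both as sizes; in eight pairs out of ten the change is 0.4 kcal/mol or less; a lower member can be named in electronic energy in 225 pairs: in the zero-point-corrected energy the same member is lower in 219, the other in none, and the call is too close in 6; this pair was itself counted for the class.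

If a further pair from the class is to be judged, no correction is applied: the difference in electronic energy is taken over in the zero-point-corrected energy, and eight times out of ten that misses by 0.4 kcal/mol or less; the lower member stays the lower in 219 of 225 pairs that can be ranked; a difference changes by 0.2 kcal/mol in the median, a reaction energy on its own shifts by 6.1 kcal/mol: at least twice as much; whether the harmonic treatment is right in itself, these counts do not say.

For this pair the rule is off by 0.2 kcal/mol, a miss within the 0.4 kcal/mol that covers eight pairs in ten; and the methylthio member keeps the lower reaction energy from electronic energy to the zero-point-corrected energy.

How often such an estimate holds was counted on some computed cases of the class; for further cases it may hold less often.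

With the geometries unchanged, a better level, ωB97M-V/def2-TZVP, gives electronic reaction energies of -72.7 kcal/mol for the formyl member and -74.8 kcal/mol for the methylthio member.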